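At the reactant end of the path stand two molecules, `C[N+:3](=[CH2:8])[N-:2]C(=O)C(F)(F)F` and `CO/[CH:6]=[CH:4]/C`, and the step leads from them to `CO[C@H:6]1[CH2:8][N:3](C)[N:2](C(=O)C(F)(F)F)[C@@H:4]1C`. The step drawn here, read from left to right, is a 1,3-dipolar cycloaddition of an azomethine imine to an alkene. In the azomethine imine, N3 carries a methyl group and a double bond to the methylene carbon C8, and the drawing gives it a formal positive charge. N3 is also bonded to N2, which bears the formal negative charge and a carbonyl group with a trifluoromethyl group on it. In the alkene, a double bond joins C6 and C4; C6 carries a methoxy group and C4 a methyl group. The drawn product shows what must change. Two bonds form: C8-C6 links the methylene carbon to the carbon with the methoxy group, and N2-C4 links the nitrogen with the carbonyl group to the carbon with the methyl group. C8-N3 drops to a single bond, and C6-C4 drops to a single bond. The bond between the two nitrogen atoms stays in place, as do the methyl, methoxy, carbonyl and trifluoromethyl groups. The formal charges are gone in the drawn product. Its ring has five atoms, and each of its two nitrogen atoms is a ring member with one substituent outside the ring.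

What the structures leave open lies along the path, and two conventions apply from here on. What follows is electronic energy at B3LYP-D3(BJ)/def2-SVP in the gas phase, with each barrier counted from the complex of the two partners, wherever nothing else is named. By bond order is meant the Wiberg bond order in the IAO basis, by charge the IAO charge. Where does the transition state lie on the path? 40% of the stretch of the path in which the bonds change lies before the transition state. The atoms to look at there are C8 and C6, and N2 and C4: at 40% of the stretch of the path in which the bonds change, the electronic energy at B3LYP-D3(BJ)/def2-SVP in the gas phase is 10.4 kcal/mol above the complex of the two partners, with C8-C6 at 2.12 Å (bond order 0.41), N2-C4 at 2.32 Å (0.26). How high is the climb to that saddle point? The calculation gives a barrier that comes to 10.4 kcal/mol in electronic energy above the complex of the two partners at B3LYP-D3(BJ)/def2-SVP in the gas phase, and beside it stands a barrier that comes to 15.1 kcal/mol in electronic energy above the complex of the two partners at ωB97M-V/def2-TZVP//B3LYP-D3(BJ)/def2-SVP in the gas phase. How far have the two forming bonds come at the transition state? Early or late is judged here by the bond orders: on average the two forming bonds have come 34% of their way at the transition state (early under 40%, late over 60%), which makes it early; the place on the way, in per cent of the stretch, is a second measure. The path has a single stage.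

Past the saddle point, C8-C6 and N2-C4 are again the bonds to read: at 76% of the stretch of the path in which the bonds change, the electronic energy at B3LYP-D3(BJ)/def2-SVP in the gas phase is 7.2 kcal/mol below the complex of the two partners, with C8-C6 at 1.60 Å (bond order 0.90), N2-C4 at 1.99 Å (0.64). From the point at 76% of that stretch the energy has 27.3 kcal/mol yet to fall to the minimum at the product end of the path. For the whole step the calculation finds a reaction energy that comes to -34.5 kcal/mol in electronic energy between the minima at the two ends of the path at B3LYP-D3(BJ)/def2-SVP in the gas phase.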